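`C/[N:1]=[N+:5](\C)[N-:4]c1ccc(Br)cc1.FC(F)(F)[C:8]#[CH:2]>>C[N:1]1[N:5](C)[N:4](c2ccc(Br)cc2)[C:8](C(F)(F)F)=[CH:2]1`

`C/[N:1]=[N+:5](\C)[N-:4]c1ccc(Br)cc1.C[C:8]#[CH:2]>>C[N:1]1[N:5](C)[N:4](c2ccc(Br)cc2)[C:8](C)=[CH:2]1`

Taken from left to right as drawn, the one reaction is a 1,3-dipolar cycloaddition of an azimine to an alkyne and so is the other.

The same azimine stands on the left-hand side of the trifluoromethyl member and of the methyl member: a chain of three nitrogen atoms, N1, N5 and N4, with a methyl group on N1, a methyl group on N5 and a para-bromophenyl group on N4. N1-N5 is drawn as a double bond, N5 carries the formal positive charge and N4 the formal negative charge. Beside the azimine stands an alkyne in each case, with the triple bond C2-C8, a hydrogen on C2 and the varied group on C8. The right-hand side of each reaction is a single molecule, a five-membered ring of N1, N5, N4, C8 and C2 that carries no formal charges. Two bonds form, the same in both members: N1-C2 joins one end of the nitrogen chain to the hydrogen-bearing alkyne carbon, and N4-C8 joins the other end to the carbon with the varied group. No pair of atoms bonded on the left-hand side stands unbonded on the right-hand side. N1-N5 drops to a single bond, and C2-C8, triple on the left-hand side, is a double bond in the ring. The one group changed from member to member is the substituent on C8: a trifluoromethyl group in the trifluoromethyl member, a methyl group in the methyl member. On each side of each reaction this group sits directly on C8, an atom whose bonds change; in the ring it stands next to N4 and C2.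

Either member's reaction energy is a difference between the separate, relaxed molecules of the two sides: right-hand side less left-hand side; lower means more negative or less positive, and a lower member is named only where the two differ by more than 1.0 kcal/mol; the reaction energies compared are electronic ones, for the gas phase; reactants and products keep the structures optimised at B3LYP-D3(BJ)/def2-SVP, at whichever level their energy is computed.

At B3LYP/def2-SVP the trifluoromethyl member shows a reaction energy of -51.2 kcal/mol, the methyl member one of -56.2 kcal/mol: a difference of 5.0 kcal/mol, and the methyl member lies lower.

The trifluoromethyl member's reaction energy at B3LYP-D3(BJ)/def2-SVP amounts to -59.8 kcal/mol, the methyl member's to -63.9 kcal/mol; the two differ by 4.1 kcal/mol, with the methyl member the lower.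

The difference, the methyl member's reaction energy less the trifluoromethyl member's, is what a formal exchange would cost or give: the methyl member's reaction forwards together with the trifluoromethyl member's backwards.

On going from B3LYP/def2-SVP to B3LYP-D3(BJ)/def2-SVP the reaction energy of the trifluoromethyl member shifts by -8.6 kcal/mol, the one of the methyl member by -7.7 kcal/mol; the difference between the two changes by 0.9 kcal/mol, from -5.0 kcal/mol to -4.1 kcal/mol.

The count for this class covers 570 pairs built from 377 reactions: 0.4 kcal/mol is the median size of a difference's change, 8.0 kcal/mol that of a reaction energy's shift; in eight pairs out of ten the change is 0.9 kcal/mol or less; 460 pairs can be ranked at B3LYP/def2-SVP, and at B3LYP-D3(BJ)/def2-SVP the ranking is unchanged in 424, reversed in none and lost, as too close, in 36; that count includes this pair.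

Looking ahead to the next pair of this class, take the difference at B3LYP-D3(BJ)/def2-SVP to be its value at B3LYP/def2-SVP: within 0.9 kcal/mol of that value eight times out of ten; the ranking is kept in 424 of 460 ranked pairs; for a single reaction energy the median shift is 8.0 kcal/mol, two times the difference's 0.4 kcal/mol or more; the 0.9 kcal/mol reflects how the differences scatter, not how accurate either level is.

In this pair the difference changes by 0.9 kcal/mol, within the rule's 0.9 kcal/mol; the ranking is the same both times: the methyl member lies lower at B3LYP/def2-SVP and at B3LYP-D3(BJ)/def2-SVP.

How often such an estimate holds was counted on some computed cases of the class; for further cases it may hold less often.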